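In `C[C@H:9]1[CH:7]=[C:3](c2ccc(C#N)cc2)[CH2:4][C:5](=O)[O:8]1>>C/[CH:9]=[CH:7]\[C:3](c1ccc(C#N)cc1)=[CH2:4].O=[C:5]=[O:8]` two bonds have to break, C4-C5 and C9-O8, and no atoms that stood apart become bonded. Read from the labels, the six-membered ring of the reactant runs from C9 through C7, C3, C4, C5 and O8 back to C9. C3 carries a phenyl ring with a cyano group opposite the point of attachment, C9 carries the methyl group, and C5 carries the carbonyl oxygen. C4 is a methylene group. Four further changes can be read off the drawing. C3-C7 drops to a single bond, C4-C3 rises to a double bond, and C7-C9 rises to a double bond. O8-C5 also rises to a double bond. With C4-C5 and C9-O8 broken, the ring is open: C5 and its two oxygens leave as `O=C=O`, and the remaining atoms make up the diene `C=C(/C=C\C)c1ccc(C#N)cc1`.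

As drawn, from left to right, this step is a retro-hetero-Diels-Alder loss of carbon dioxide from a 3,6-dihydro-2-pyranone to a diene.

The saddle point of this change and the minima on both sides were optimised at B3LYP-D3(BJ)/def2-SVP in the gas phase, and B3LYP/def2-SVP and ωB97X-D/6-311+G(d,p) enter as single points on those geometries. How high does the saddle point stand above the reactant at the level of the geometry? What does each of the other two levels give for it? And how far apart do the levels lie?

Energies are given in electronic energy at B3LYP-D3(BJ)/def2-SVP in the gas phase, unless something else is named, and a barrier is counted from the reactant at its lowest located minimum. For the loss of carbon dioxide from `C[C@H]1C=C(c2ccc(C#N)cc2)CC(=O)O1`, the calculation finds a barrier in electronic energy above the reactant at its lowest located minimum at B3LYP-D3(BJ)/def2-SVP in the gas phase that comes to 43.1 kcal/mol. The first single point, on the same saddle point, shows a barrier in electronic energy above the reactant at its lowest located minimum at B3LYP/def2-SVP//B3LYP-D3(BJ)/def2-SVP in the gas phase that comes to 44.1 kcal/mol. The last level in the sequence changes both the functional and the basis set. Its single point carries a barrier in electronic energy above the reactant at its lowest located minimum at ωB97X-D/6-311+G(d,p)//B3LYP-D3(BJ)/def2-SVP in the gas phase that comes to 46.8 kcal/mol.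

Now the two sides of the step themselves. Between `C[C@H]1C=C(c2ccc(C#N)cc2)CC(=O)O1` and the two products, the calculation has a reaction energy in electronic energy between the separate, relaxed molecules of the two sides at B3LYP-D3(BJ)/def2-SVP in the gas phase that comes to 6.1 kcal/mol. Next in the sequence comes a reaction energy in electronic energy between the separate, relaxed molecules of the two sides at B3LYP/def2-SVP//B3LYP-D3(BJ)/def2-SVP in the gas phase that comes to 3.0 kcal/mol. The same two sides then carry a reaction energy in electronic energy between the separate, relaxed molecules of the two sides at ωB97X-D/6-311+G(d,p)//B3LYP-D3(BJ)/def2-SVP in the gas phase that comes to 3.6 kcal/mol.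

What remains is the gap in the barrier between the level of the geometry and the last level of the sequence. Going from B3LYP-D3(BJ)/def2-SVP to ωB97X-D/6-311+G(d,p)//B3LYP-D3(BJ)/def2-SVP, in electronic energy in the gas phase, raises the barrier, counted from the reactant at its lowest located minimum, by 3.7 kcal/mol.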